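On seeing `C[C@H]1[NH:6][C@H:3]1[CH2:8][CH:2]=[O:9]`, the forecaster thought of the formyl hydrogen H2 as something that could be handed to the ring nitrogen N6. The drawn structures say what has to happen. C2-H2 breaks and N6-H2 forms. C8-C2 breaks, which sets carbon monoxide free as `[C-]#[O+]`. N6-C3 breaks, which opens the three-membered ring and leaves the open-chain amine `C=C[C@@H](C)N`.

How high should the climb be? The forecaster reasoned that taking a hydrogen off a formyl group is costly. It reasoned that opening the small ring would push the fragmentation along, and that the nitrogen lone pair should accept the hydrogen readily. The forecaster concluded that these two features should bring the cost down, while the cleavage of three bonds in one motion would still demand a price.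

Where should the atoms stand at the top? The forecaster pictured H2 shared between C2 and N6, so that C2-H2 would be stretched well past its resting length. It reasoned that N6-C3 would have to be opened a good deal, since the alkene could otherwise have no room to form. The forecaster judged that bond making and bond breaking should be balanced, and that the transition state should therefore be called central.

Now the hydrogen. The aldehyde starts with C2-H2 measuring 1.12 Å at the reactant end of the path. The optimised saddle point has C2-H2 measuring 1.35 Å at the transition state, opposite N6-H2 measuring 1.35 Å. The forecast of 1.35 Å for C2-H2 was exactly right, which counts as a hit.

Next the ring bond. In the starting aziridine the calculation finds N6-C3 measuring 1.47 Å at the reactant end of the path. At the top of the path the same pair of atoms appears as N6-C3 measuring 2.05 Å at the transition state. On this distance, the forecast of 1.95 Å for N6-C3 was 0.10 Å too short, which counts as a hit.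

The bond to the departing carbon monoxide is the remaining one that breaks. It begins as C8-C2 measuring 1.51 Å at the reactant end of the path and stands at the saddle point as C8-C2 measuring 1.79 Å at the transition state.

How far has each bond come? A convention is needed for that: charges are IAO charges and bond orders are Wiberg bond orders in the IAO basis, at B3LYP-D3(BJ)/def2-SVP. For the two bonds to hydrogen, N6-H2 has covered 44% of the way to its product bond order at the transition state, and C2-H2 has covered 43% of the way to its product bond order. For the two bonds of the skeleton, N6-C3 has covered 53% of the way to its product bond order, and C8-C2 has covered 36% of the way to its product bond order. Over the set, the four forming and breaking bonds have made 44% of their change in bond order on average. As to the place of the saddle point on the path, the blind forecast that the transition state would be central holds: the transition state is central.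

What does the whole change cost? The convention for energies comes in here: unless something else is named, an energy here is an electronic energy at ωB97M-V/def2-TZVP on geometries from B3LYP-D3(BJ)/def2-SVP in the gas phase, and a barrier is counted from the minimum at the reactant end of the path. The path from aldehyde to fragments ends with a reaction energy in electronic energy between the minima at the two ends of the path at ωB97M-V/def2-TZVP//B3LYP-D3(BJ)/def2-SVP in the gas phase that comes to -7.3 kcal/mol. The climb to the saddle point is a barrier in electronic energy above the minimum at the reactant end of the path at ωB97M-V/def2-TZVP//B3LYP-D3(BJ)/def2-SVP in the gas phase that comes to 58.5 kcal/mol. The blind forecast of 36.0 kcal/mol for the barrier in electronic energy above the minimum at the reactant end of the path at ωB97M-V/def2-TZVP//B3LYP-D3(BJ)/def2-SVP in the gas phase was 22.5 kcal/mol too low.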